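`C[C@@H:3]1[C:1](C(=O)C(F)(F)F)=[CH:7][CH2:8][S:9]1(=O)=O`

If the trifluoroacetyl group on C1 is swapped for a phenyl group, what happens to the loss of sulfur dioxide from this ring?

Let us begin with what both reactions share. Each starts from a five-membered ring of S9, C3, C1, C7 and C8, with two oxygens on S9, a methyl group on C3 and a double bond between C1 and C7. In each, C3-S9 breaks and C8-S9 breaks, so S9 leaves as sulfur dioxide. C1-C7 drops to a single bond, and C3-C1 and C7-C8 each rise to a double bond. For the trifluoroacetyl member the whole change reads `C[C@@H:3]1[C:1](C(=O)C(F)(F)F)=[CH:7][CH2:8][S:9]1(=O)=O>>C/[CH:3]=[C:1](\C(=O)C(F)(F)F)[CH:7]=[CH2:8].O=[S:9]=O`.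

Now the one difference, the group on C1. The trifluoroacetyl member is `C[C@@H:3]1[C:1](C(=O)C(F)(F)F)=[CH:7][CH2:8][S:9]1(=O)=O`, and the phenyl member is `C[C@H:3]1[C:1](c2ccccc2)=[CH:7][CH2:8][S:9]1(=O)=O`. C1 stands among the reacting atoms: both of its ring bonds, C3-C1 and C1-C7, change order in the step. It is also bonded directly to C3, the carbon whose bond to S9 breaks. C8 is reached from C1 only through C7.

That leaves some open questions. How high is the barrier in each member? Do the two carbon-sulfur bonds, the one nearest the group and the one across the ring, come apart to the same extent in both? Where does each step end?

Take the barrier. Energies are given in electronic energy at ωB97M-V/def2-TZVP//B3LYP-D3(BJ)/def2-SVP in the gas phase, unless something else is named, and a barrier is counted from the minimum at the reactant end of the path. For this pair, going from the trifluoroacetyl member to the phenyl member lowers the barrier in electronic energy above the minimum at the reactant end of the path at ωB97M-V/def2-TZVP//B3LYP-D3(BJ)/def2-SVP in the gas phase by 2.1 kcal/mol, from 35.0 kcal/mol to 32.9 kcal/mol.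

Now look at the transition state of each member, taking C3-S9, at the carbon beside the group, and then C8-S9, at the other end of the ring. By bond order is meant the Wiberg bond order in the IAO basis, at B3LYP-D3(BJ)/def2-SVP. For these two bonds, the two members are about the same in the mean share of their change in bond order that the two breaking bonds have made, the share of its change in bond order that C3-S9 has made, the share of its change in bond order that C8-S9 has made and the synchronicity, all at the transition state. As for its place along the path, the transition state is central in both members.

Then the far end of the step: the reaction energy in electronic energy between the minima at the two ends of the path at ωB97M-V/def2-TZVP//B3LYP-D3(BJ)/def2-SVP in the gas phase for the trifluoroacetyl member, 15.6 kcal/mol, and that for the phenyl member, 15.4 kcal/mol, are about the same.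

A last pair stands beside those barriers: the calculation also gives a barrier for the trifluoroacetyl member of 21.1 kcal/mol in electronic energy above the minimum at the reactant end of the path at B3LYP-D3(BJ)/def2-SVP in the gas phase and a barrier for the phenyl member of 19.8 kcal/mol in electronic energy above the minimum at the reactant end of the path at B3LYP-D3(BJ)/def2-SVP in the gas phase.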